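Notes to self, starting from the drawing: `C[CH2:8][NH:9][C:6](O)(O)[OH:3]>>O[C:6](O)=[NH:9].C[CH2:8][OH:3]`. In `C[CH2:8][NH:9][C:6](O)(O)[OH:3]`, C6 carries four single bonds, all to heteroatoms: three hydroxyl oxygens, one of which is O3, and the nitrogen N9. There is no hydrogen and no carbon on C6. N9 is a secondary amine nitrogen, bonded to C6, to the methylene carbon C8 and to one hydrogen. C8 belongs to an ethyl group: it carries two hydrogens, and its carbon neighbour is a methyl group. O3 carries one hydrogen. Nothing in the drawing bears a formal charge. What is called its class here: steps of two public data sets, computed anew, whose bonds form, break and change in order between the same elements and in the same pattern as this one's.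

One molecule splits into two in this step, and four bonds are involved, all between the labelled atoms. C8-N9 breaks, which takes the ethyl group off the nitrogen. C6-O3 breaks, which takes O3, with its hydrogen, off C6. C8-O3 forms. C6-N9 rises to a double bond. That makes one bond formed, two broken and one changed in order. The two other hydroxyl groups on C6 and the methyl group on C8 take no part in any of these changes. At the saddle point the reacting atoms C8, O3, C6 and N9 form a ring of four atoms. What is new in the products: in `O[C:6](O)=[NH:9]`, C6 bears two hydroxyl groups and a double bond to N9, and N9 bears one hydrogen; in `C[CH2:8][OH:3]`, which is ethanol, C8 bears O3.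

The geometries come from B3LYP-D3(BJ)/def2-SVP; the barriers, electronic energies in the gas phase, count from the minimum at the reactant end of the path. The barrier of this step: 91.6 kcal/mol at B3LYP/def2-SVP; 91.0 kcal/mol at B3LYP-D3(BJ)/def2-SVP; the move, -0.6 kcal/mol. Of its class 143 steps are computed alike: for them that move has a median of -0.3 kcal/mol, and eight of ten lie between -1.0 kcal/mol and +0.3 kcal/mol: this step lies inside that span. A small median move, -0.3 kcal/mol: what counts on a next step of this class computed alike is the allowance, 0.7 kcal/mol around the barrier at B3LYP/def2-SVP with the median added: it held in eight of ten or more of these steps. For this step too the sum came within the allowance: 91.3 kcal/mol, 0.3 kcal/mol from its barrier at B3LYP-D3(BJ)/def2-SVP; with nothing added the two barriers lie 0.6 kcal/mol apart; this step is one of the 143 steps counted.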